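`C#[C:1]/[N+:7]([O-:8])=[CH:3]\C`

Look at the reactant first. An ethynyl group sits on N7, attached through C1. N7 carries a formal positive charge and also bears O8, which carries a formal negative charge. At the other end of the double bond from N7 stands C3, with a methyl group and one hydrogen on it. Now write the reaction down: `C#[C:1]/[N+:7]([O-:8])=[CH:3]\C>>C#[C:1][O:8]/[N:7]=[CH:3]/C`. What has happened between the two sides? The ethynyl group has left N7 and now stands on O8, and the product carries no formal charges. The bond O8-C1 forms and N7-C1 breaks.

Where does the calculation place the saddle point of this step? It was located at B3LYP-D3(BJ)/def2-SVP, in the gas phase, and the minima on both sides were optimised at that same level. At the saddle point, three of the four labelled atoms form a ring, and N7-C3, a bond that is drawn double on both sides and changes only in its computed order, lies outside it. Every other level you meet today is a single point on those geometries. That leaves you with two questions. How high is the barrier, and how far does the number differ from level to level?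

Barriers are counted from the minimum at the reactant end of the path; unless something else is named they are given in electronic energy, in the gas phase, at B3LYP-D3(BJ)/def2-SVP. On that footing the step has a barrier of 49.3 kcal/mol in electronic energy above the minimum at the reactant end of the path at B3LYP-D3(BJ)/def2-SVP in the gas phase. For the two ends of the step you get a reaction energy in electronic energy between the minima at the two ends of the path at B3LYP-D3(BJ)/def2-SVP in the gas phase that comes to -10.2 kcal/mol.

Which level comes next? Take B3LYP/def2-SVP, which has the same basis set. Here the calculation yields a barrier of 48.4 kcal/mol in electronic energy above the minimum at the reactant end of the path at B3LYP/def2-SVP//B3LYP-D3(BJ)/def2-SVP in the gas phase. Beside it stands a reaction energy in electronic energy between the minima at the two ends of the path at B3LYP/def2-SVP//B3LYP-D3(BJ)/def2-SVP in the gas phase that comes to -11.5 kcal/mol. Going from B3LYP-D3(BJ)/def2-SVP to B3LYP/def2-SVP//B3LYP-D3(BJ)/def2-SVP, in electronic energy in the gas phase, moves the barrier, counted from the minimum at the reactant end of the path, by 0.9 kcal/mol, which counts as about the same.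

Now change the basis set as well. What do you find with M06-2X/def2-TZVP? The step comes out with a barrier of 47.6 kcal/mol in electronic energy above the minimum at the reactant end of the path at M06-2X/def2-TZVP//B3LYP-D3(BJ)/def2-SVP in the gas phase. Its two ends give a reaction energy in electronic energy between the minima at the two ends of the path at M06-2X/def2-TZVP//B3LYP-D3(BJ)/def2-SVP in the gas phase that comes to -12.6 kcal/mol. Going from B3LYP-D3(BJ)/def2-SVP to M06-2X/def2-TZVP//B3LYP-D3(BJ)/def2-SVP, in electronic energy in the gas phase, lowers the barrier, counted from the minimum at the reactant end of the path, by 1.7 kcal/mol.

One level remains, on the same basis set as the one you just saw. There the saddle point stands at a barrier of 47.0 kcal/mol in electronic energy above the minimum at the reactant end of the path at ωB97M-V/def2-TZVP//B3LYP-D3(BJ)/def2-SVP in the gas phase. For the ends of the path, note a reaction energy in electronic energy between the minima at the two ends of the path at ωB97M-V/def2-TZVP//B3LYP-D3(BJ)/def2-SVP in the gas phase that comes to -12.9 kcal/mol. Going from B3LYP-D3(BJ)/def2-SVP to ωB97M-V/def2-TZVP//B3LYP-D3(BJ)/def2-SVP, in electronic energy in the gas phase, lowers the barrier, counted from the minimum at the reactant end of the path, by 2.4 kcal/mol.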